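How high is the barrier for this ring to give up its two nitrogens, and which number should I quote as the barrier?

Let us read the drawing first: `C[C@@H:3]1[CH:1]=[C:6](c2ncco2)[CH2:2][N:7]=[N:9]1>>C/[CH:3]=[CH:1]\[C:6](c1ncco1)=[CH2:2].[N:7]#[N:9]`. C3 carries a methyl group and one hydrogen and is joined to N9. C2 is a methylene end joined to N7. C6, bonded to C1 and C2, bears the oxazole ring, and C1 carries one hydrogen. The six-membered ring holds all of these reacting atoms. C3-N9 and C2-N7 break, C3-C1 and C6-C2 rise to double bonds, C1-C6 drops to a single bond, and N7-N9 ends as the triple bond of the departing dinitrogen.

The step drawn here, read from left to right, is a retro-Diels-Alder loss of dinitrogen from a 3,6-dihydropyridazine to a diene.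

The forecaster pictured a step that gentle warming would bring about, easier than an all-carbon ring opening. The forecaster argued that a new carbon-carbon pi bond and the nitrogen triple bond should outweigh the loss of two carbon-nitrogen single bonds. It reasoned that conjugation of the product diene with the oxazole ring would add to the energy released. The forecaster expected a strongly exothermic step.

Your second question comes first, since one saddle point can be quoted as several numbers, all of them correct. We need a convention: the level is ωB97M-V/def2-TZVP//B3LYP-D3(BJ)/def2-SVP in the gas phase and the energies are given in electronic energy, unless something else is named; a barrier is counted from the reactant at its lowest located minimum. On that convention the calculation gives a barrier in electronic energy above the reactant at its lowest located minimum at ωB97M-V/def2-TZVP//B3LYP-D3(BJ)/def2-SVP in the gas phase that comes to 18.4 kcal/mol. The blind forecast of 31.0 kcal/mol for the barrier in electronic energy above the reactant at its lowest located minimum at ωB97M-V/def2-TZVP//B3LYP-D3(BJ)/def2-SVP in the gas phase came out 12.6 kcal/mol too high.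

Now we walk through the kinds of energy. The first correction brings a barrier in electronic energy with zero-point energy above the reactant at its lowest located minimum at ωB97M-V/def2-TZVP//B3LYP-D3(BJ)/def2-SVP in the gas phase that comes to 16.7 kcal/mol.

Next comes a barrier in enthalpy above the reactant at its lowest located minimum at ωB97M-V/def2-TZVP//B3LYP-D3(BJ)/def2-SVP in the gas phase that comes to 16.9 kcal/mol. The enthalpy of activation is the enthalpy difference between the saddle point and the reactant. Going from electronic energy to enthalpy at B3LYP-D3(BJ)/def2-SVP in the gas phase lowers the barrier, counted from the reactant at its lowest located minimum, by 1.5 kcal/mol.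

One step on stands a barrier in free energy (harmonic, 1 atm) above the reactant at its lowest located minimum at ωB97M-V/def2-TZVP//B3LYP-D3(BJ)/def2-SVP in the gas phase that comes to 16.5 kcal/mol. Another treatment of the soft vibrations yields a barrier in free energy (low modes after Grimme, 1 atm) above the reactant at its lowest located minimum at ωB97M-V/def2-TZVP//B3LYP-D3(BJ)/def2-SVP in the gas phase that comes to 16.5 kcal/mol. Changing the standard state yields a barrier in free energy (harmonic, 1 M) above the reactant at its lowest located minimum at ωB97M-V/def2-TZVP//B3LYP-D3(BJ)/def2-SVP in the gas phase that comes to 16.5 kcal/mol, and making both changes yields a barrier in free energy (low modes after Grimme, 1 M) above the reactant at its lowest located minimum at ωB97M-V/def2-TZVP//B3LYP-D3(BJ)/def2-SVP in the gas phase that comes to 16.5 kcal/mol.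

Now keep the geometries and change the method. Keeping the structures of the saddle point and of the minima on both sides as B3LYP-D3(BJ)/def2-SVP gave them, the barrier in electronic energy above the reactant at its lowest located minimum in the gas phase is 14.3 kcal/mol at B3LYP-D3(BJ)/def2-SVP, 12.9 kcal/mol at B3LYP-D3(BJ)/def2-TZVP, 16.9 kcal/mol at M06-2X/6-311+G(d,p), 17.6 kcal/mol at PBE0-D3(BJ)/def2-TZVP and 18.4 kcal/mol at ωB97M-V/def2-TZVP. One comparison at a time, set against B3LYP-D3(BJ)/def2-SVP, B3LYP-D3(BJ)/def2-TZVP//B3LYP-D3(BJ)/def2-SVP lowers the barrier, counted from the reactant at its lowest located minimum, by 1.4 kcal/mol, both in electronic energy in the gas phase. In the same way, set against B3LYP-D3(BJ)/def2-SVP, M06-2X/6-311+G(d,p)//B3LYP-D3(BJ)/def2-SVP raises the barrier, counted from the reactant at its lowest located minimum, by 2.6 kcal/mol, both in electronic energy in the gas phase. The third comparison is this: set against B3LYP-D3(BJ)/def2-SVP, PBE0-D3(BJ)/def2-TZVP//B3LYP-D3(BJ)/def2-SVP raises the barrier, counted from the reactant at its lowest located minimum, by 3.2 kcal/mol, both in electronic energy in the gas phase.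

Last comes the medium. Going from the gas phase to the SMD (solvation model based on density) continuum model of toluene at B3LYP-D3(BJ)/def2-SVP, in electronic energy, raises the barrier, counted from the reactant at its lowest located minimum, by 1.4 kcal/mol. Two further continuum treatments remain: going from the gas phase to a conductor-like polarizable continuum model of acetonitrile at B3LYP-D3(BJ)/def2-SVP, in electronic energy, raises the barrier, counted from the reactant at its lowest located minimum, by 1.8 kcal/mol, and going from the gas phase to the SMD (solvation model based on density) continuum model of acetonitrile at B3LYP-D3(BJ)/def2-SVP, in electronic energy, raises the barrier, counted from the reactant at its lowest located minimum, by 2.5 kcal/mol.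

Where does the step lead in the end? The calculation arrives at a reaction energy in electronic energy between the minima at the two ends of the path at ωB97M-V/def2-TZVP//B3LYP-D3(BJ)/def2-SVP in the gas phase that comes to -35.6 kcal/mol. A second figure is a reaction energy in electronic energy between the minima at the two ends of the path at B3LYP-D3(BJ)/def2-SVP in the gas phase that comes to -31.0 kcal/mol. A third count yields a reaction energy in electronic energy between the separate, relaxed molecules of the two sides at ωB97M-V/def2-TZVP//B3LYP-D3(BJ)/def2-SVP in the gas phase that comes to -31.9 kcal/mol. The blind forecast of -50.0 kcal/mol for the reaction energy in electronic energy between the separate, relaxed molecules of the two sides at ωB97M-V/def2-TZVP//B3LYP-D3(BJ)/def2-SVP in the gas phase came out 18.1 kcal/mol too low.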